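`Fc1c(F)c(F)c(-c2ccc[c:3]([N+:1]#[C-:9])c2)c(F)c1F`

One bond has to be made and one has to be broken: C3-C9 forms and C3-N1 breaks. In the reactant `Fc1c(F)c(F)c(-c2ccc[c:3]([N+:1]#[C-:9])c2)c(F)c1F`, the ring carbon C3 carries N1, and N1 is joined by a triple bond to the terminal carbon C9; N1 bears a formal positive charge and C9 a formal negative charge. In the product `Fc1c(F)c(F)c(-c2ccc[c:3]([C:9]#[N:1])c2)c(F)c1F`, the same ring carbon C3 carries C9, N1 is the terminal atom, and neither atom bears a formal charge. N1 and C9 are joined by a triple bond on both sides of the arrow. The ring with five fluorine atoms stands meta to C3 and is drawn identically on both sides.

The step drawn here, read from left to right, is a rearrangement of an isocyanide to a nitrile.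

How high is the barrier of this step? From which starting point is it counted, and how far does the figure move when that starting point moves? What becomes of it when the structures stay and the method used for the energy changes? And does a continuum solvent move it?

A barrier needs a stated convention before it can be quoted. Here, unless something else is named, an energy here is an electronic energy at ωB97M-V/def2-TZVP on geometries from B3LYP-D3(BJ)/def2-SVP in the gas phase, and a barrier is counted from the reactant at its lowest located minimum. On that footing, the calculation assigns this saddle point a 37.3 kcal/mol barrier in electronic energy above the reactant at its lowest located minimum at ωB97M-V/def2-TZVP//B3LYP-D3(BJ)/def2-SVP in the gas phase.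

The step involves a single molecule, so separated partners play no part in the count. The minimum at the reactant end of the path is a starting point of its own. Counted from there, the same saddle point has a 37.2 kcal/mol barrier in electronic energy above the minimum at the reactant end of the path at ωB97M-V/def2-TZVP//B3LYP-D3(BJ)/def2-SVP in the gas phase.

Now the method of the energy evaluation, with the structures held. In the calculation, on the geometries optimised at B3LYP-D3(BJ)/def2-SVP, the saddle point's and those of the minima on both sides, the barrier in electronic energy above the reactant at its lowest located minimum in the gas phase comes to 42.3 kcal/mol at B3LYP-D3(BJ)/def2-SVP, 39.5 kcal/mol at B3LYP-D3(BJ)/def2-TZVP, 37.5 kcal/mol at M06-2X/6-311+G(d,p), 39.1 kcal/mol at ωB97X-D/def2-TZVP and 37.3 kcal/mol at ωB97M-V/def2-TZVP. Each of these values can be set against the level at which the geometries themselves were optimised, which gives three comparisons here. For the first of them, in electronic energy in the gas phase, the change from B3LYP-D3(BJ)/def2-SVP to B3LYP-D3(BJ)/def2-TZVP//B3LYP-D3(BJ)/def2-SVP lowers the barrier, counted from the reactant at its lowest located minimum, by 2.8 kcal/mol. The second comparison runs the same way: in electronic energy in the gas phase, the change from B3LYP-D3(BJ)/def2-SVP to M06-2X/6-311+G(d,p)//B3LYP-D3(BJ)/def2-SVP lowers the barrier, counted from the reactant at its lowest located minimum, by 4.7 kcal/mol. In the third, in electronic energy in the gas phase, the change from B3LYP-D3(BJ)/def2-SVP to ωB97X-D/def2-TZVP//B3LYP-D3(BJ)/def2-SVP lowers the barrier, counted from the reactant at its lowest located minimum, by 3.2 kcal/mol.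

The medium comes last, with four continuum treatments to go through. In the first, going from the gas phase to a conductor-like polarizable continuum model of acetonitrile at B3LYP-D3(BJ)/def2-SVP, in electronic energy, moves the barrier, counted from the reactant at its lowest located minimum, by 0.3 kcal/mol, which counts as about the same. In the second, going from the gas phase to the SMD (solvation model based on density) continuum model of acetonitrile at B3LYP-D3(BJ)/def2-SVP, in electronic energy, moves the barrier, counted from the reactant at its lowest located minimum, by 0.5 kcal/mol, which counts as about the same. In the third, going from the gas phase to a conductor-like polarizable continuum model of toluene at B3LYP-D3(BJ)/def2-SVP, in electronic energy, moves the barrier, counted from the reactant at its lowest located minimum, by 0.2 kcal/mol, which counts as about the same. In the fourth, going from the gas phase to the SMD (solvation model based on density) continuum model of toluene at B3LYP-D3(BJ)/def2-SVP, in electronic energy, moves the barrier, counted from the reactant at its lowest located minimum, by 0.3 kcal/mol, which counts as about the same.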